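`FC(F)(F)c1ccc(C2([S@@H+:1][SiH2-:3])CC2)cc1>>FC(F)(F)c1ccc(C2([S:1][SiH3:3])CC2)cc1`

`CC(C)(C)C1([S@@H+:1][SiH2-:3])CC1>>CC(C)(C)C1([S:1][SiH3:3])CC1`

Each of the two reactions drawn here, read from left to right, is a shift of a hydrogen from sulfur to silicon in the Lewis adduct of a silylene with a single thiol molecule, the second half of the insertion into the S-H bond, computed in the gas phase.

The single change between the two structures is one group: the 4-(trifluoromethyl)phenyl member carries a 4-(trifluoromethyl)phenyl group where the tert-butyl member carries a tert-butyl group. All the rest of the drawing is shared. Each reactant has a cyclopropane ring, three carbons. One carbon of that ring bears two substituents: the varied group and a sulfur, S1. S1 has a formal positive charge and is bonded to that ring carbon, to the hydrogen H1 and to the silicon Si3. Si3 has a formal negative charge and carries two unnamed hydrogens of its own.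

Bonds to track, same for both reactions: S1-H1 breaks and Si3-H1 forms, in the same step. S1 and Si3 are joined on both sides of the arrow. Note for later: the varied group stands on the ring carbon, so it is on neither S1 nor Si3, but right next to S1. In the aryl case, the trifluoromethyl group is para to the cyclopropane ring on the benzene ring.

Products: each is a neutral silyl sulfide. S1 is bonded to the ring carbon and to Si3, and Si3 now carries three hydrogens, the former H1 among them. Neither S1 nor Si3 has a formal charge there.

The zero of both barriers is the reactant at its lowest located minimum; all barriers here are electronic energies in the gas phase; which barrier is the lower is said only for gaps over 1.0 kcal/mol; one set of geometries, from B3LYP-D3(BJ)/def2-SVP, serves both levels.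

The 4-(trifluoromethyl)phenyl member comes to a barrier of 18.2 kcal/mol at M06-2X/def2-TZVP, the tert-butyl member to one of 20.8 kcal/mol: the two lie 2.6 kcal/mol apart, and the 4-(trifluoromethyl)phenyl member has the lower barrier.

For the 4-(trifluoromethyl)phenyl member the barrier at ωB97M-V/def2-TZVP is 19.3 kcal/mol, for the tert-butyl member it is 21.8 kcal/mol, a gap of 2.5 kcal/mol with the 4-(trifluoromethyl)phenyl member as the lower.

The change from M06-2X/def2-TZVP to ωB97M-V/def2-TZVP moves the 4-(trifluoromethyl)phenyl member's barrier by +1.1 kcal/mol and the tert-butyl member's by +1.0 kcal/mol; the tert-butyl member's barrier less the 4-(trifluoromethyl)phenyl member's makes a gap of +2.6 kcal/mol before the change and of +2.5 kcal/mol after, a move of 0.1 kcal/mol.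

Over 157 counted pairs, made of 136 reactions of this class, by size, the median move is 1.1 kcal/mol for a barrier and 0.1 kcal/mol for a gap, and eight gaps of ten move by 0.3 kcal/mol or less; 69 of the pairs have a gap that is called at M06-2X/def2-TZVP: at ωB97M-V/def2-TZVP the order is kept in 64 of these, turned round in none and too close to call in 5; the class's count takes in this pair too.

Turning to a further pair of the class, carry the gap over from M06-2X/def2-TZVP to ωB97M-V/def2-TZVP unchanged and allow 0.3 kcal/mol, which covers eight cases of ten; against a gap's 0.1 kcal/mol, a barrier's own median move is 1.1 kcal/mol: twice as much or more; what is counted is what the change of level does to a pair's gap, not the error of either level.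

For this pair the gap's move is 0.1 kcal/mol: within the 0.3 kcal/mol that covers eight cases of ten; the pair's order holds: the 4-(trifluoromethyl)phenyl member has the lower barrier at M06-2X/def2-TZVP and at ωB97M-V/def2-TZVP.

How often such an estimate holds was counted on some computed cases of the class; for further cases it may hold less often.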